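`CN1[CH2:5][CH:4]=[C:9](c2cccnc2)[CH2:6]1`

Notes to self, structures before anything. The ring has five members: the nitrogen, then C5, C4, C9, C6, and back to the nitrogen. That nitrogen carries a methyl group. C5 and C6 are the two methylene carbons flanking it, each bonded to it directly. C5 holds H5 and has C4 as its other ring neighbour; C6 holds H6 and has C9 as its other ring neighbour. C4 and C9 share the one ring double bond. C9 carries a pyridine ring, and C4 carries one hydrogen. So the pyridine ring sits right next to C6 and is separated from C5 by C4.

The step as drawn: `CN1[CH2:5][CH:4]=[C:9](c2cccnc2)[CH2:6]1>>Cn1[cH:5][cH:4][c:9](-c2cccnc2)[cH:6]1.[H][H]`

As drawn, from left to right, this step is a loss of dihydrogen from a five-membered ring (a 1,4-elimination across the ring).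

Reading the two sides against each other: H5 leaves C5 and H6 leaves C6, so H5-C5 breaks, C6-H6 breaks and H5-H6 forms. C5 and C6 each go from two hydrogens to one. The two carbons that lose hydrogen are separated by the nitrogen on one side and by C4 and C9 on the other. In the ring, C5-C4 and C9-C6 gain double-bond character and C4-C9 drops to a single bond, which gives a pyrrole ring with the methyl group and the pyridine ring in their old places. C4 keeps its hydrogen and C9 keeps its pyridine ring. No bond of the methyl group or the pyridine ring is among the changes.

Open questions for the path. Where along the stretch of bond change does the transition state lie? How high is it? Do H5-C5, C6-H6 and H5-H6 change together or one after the other?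

Conventions before any numbers: unless something else is named, an energy here is an electronic energy at B3LYP-D3(BJ)/def2-SVP in the gas phase, and a barrier is counted from the minimum at the reactant end of the path. Bond orders are Wiberg bond orders in the IAO basis and charges are IAO charges.

On to the path. Near the start of the stretch, three things to look at: H5 on C5, H6 on C6, and the distance from H5 to H6. In the calculation, at 4% of the stretch of the path in which the bonds change the electronic energy at B3LYP-D3(BJ)/def2-SVP in the gas phase is 21.7 kcal/mol above the minimum at the reactant end of the path, with H5-H6 at 1.67 Å (bond order 0.05), H5-C5 at 1.20 Å (0.84), C6-H6 at 1.19 Å (0.85).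

Next place to look: the saddle point, with its position on the stretch and the same three bonds. The transition state lies at 35% of the stretch of the path in which the bonds change. Judged by how far the bond changes have come, the transition state is central. With the atoms in view there, at 35% of the stretch of the path in which the bonds change the electronic energy at B3LYP-D3(BJ)/def2-SVP in the gas phase is 45.7 kcal/mol above the minimum at the reactant end of the path, with H5-H6 at 1.12 Å (bond order 0.39), H5-C5 at 1.51 Å (0.47), C6-H6 at 1.49 Å (0.49). At the transition state, H5-C5 and C6-H6 are about equally far along. The climb to this saddle point comes out as a 45.7 kcal/mol barrier in electronic energy above the minimum at the reactant end of the path at B3LYP-D3(BJ)/def2-SVP in the gas phase. Beside it stands a 47.8 kcal/mol barrier in electronic energy above the minimum at the reactant end of the path at ωB97M-V/def2-TZVP//B3LYP-D3(BJ)/def2-SVP in the gas phase.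

Back to the order question: three bonds to compare, each with its own midpoint on the stretch. Along the path the bonds change in one stage. Bond by bond, H5-C5 reaches half of its change at 36% of the stretch of the path in which the bonds change, C6-H6 reaches half of its change at 37% of that stretch and H5-H6 reaches half of its change at 41% of that stretch. Pair by pair, along the path H5-C5 and C6-H6 change together, along the path H5-C5 and H5-H6 change together and along the path C6-H6 and H5-H6 change together.

One more place to look at, on the product side of the saddle point: the same three bonds, with the two hydrogens now judged against each other and against their carbons. Here the calculation has this: at 98% of the stretch of the path in which the bonds change the electronic energy at B3LYP-D3(BJ)/def2-SVP in the gas phase is 14.5 kcal/mol above the minimum at the reactant end of the path, with H5-H6 at 0.77 Å (bond order 0.93), H5-C5 at 2.15 Å (0.04), C6-H6 at 2.13 Å (0.05). At 98% of that stretch the path is not yet at its end: the energy there lies 11.6 kcal/mol above the minimum at the product end of the path. The step carries a 2.9 kcal/mol reaction energy in electronic energy between the minima at the two ends of the path at B3LYP-D3(BJ)/def2-SVP in the gas phase.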